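`C[S@@:4](=[O:5])[CH2:6][CH2:3]c1ccoc1>>C[S:4][OH:5].c1cc([CH:3]=[CH2:6])co1`

`C[S@@:4](=[O:5])[CH2:6][CH2:3]C=O>>C[S:4][OH:5].O=C[CH:3]=[CH2:6]`

The pair shown is made of two reactions of a single class: each time, from left to right as drawn, a sulfoxide syn elimination.

Single change between the two: the group on C3, a 3-furyl group in the 3-furyl member and a formyl group in the formyl member. Left-hand side of each member, one molecule: a sulfoxide whose S4 bears a methyl group, O5 and the methylene carbon C6, with C6 bonded to C3, and C3 bearing H3 and the group. Right-hand side of each member, two separate molecules. One has a methyl group on S4, S4 bonded to O5, and O5 bonded to the former H3. The other is an alkene made of C3 and C6, with the group on C3.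

Bond changes, the same for both members. New on the right: H3-O5 forms. C3-C6 rises to a double bond. Gone on the right: H3-C3 breaks, and C6-S4 breaks. The sulfur-oxygen bond is drawn double on the left and single on the right.

Where the group sits: directly on C3 on both sides, so it stands on an atom whose bonds change. C3 is a saturated carbon on the left and an alkene carbon on the right. Bonded to C3 is a ring carbon of the 3-furyl group, or the carbonyl carbon of the formyl group.

Neither kind of energy has structures of its own: structures and harmonic frequencies are those of B3LYP-D3(BJ)/def2-SVP; the reaction energies compared come from the single level B3LYP-D3(BJ)/def2-SVP, for the gas phase; one definition serves both members: right-hand side less left-hand side, taken between the separate, relaxed molecules of the two sides; a difference of 1.0 kcal/mol or less is too close to call; above that, the lower reaction energy is the more negative or less positive one; each free energy is that of ideal gases at 1 atm and 298.15 K; two product molecules have more free motion than the one reactant had, and only the free energy counts that gain of entropy.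

The reaction energies in electronic energy are 9.9 kcal/mol (the 3-furyl member) and 11.4 kcal/mol (the formyl member); the two differ by 1.5 kcal/mol, with the 3-furyl member the lower.

Taken in free energy, the reaction energy is -5.3 kcal/mol in the 3-furyl member's case and -3.1 kcal/mol in the formyl member's, so that the 3-furyl member lies 2.2 kcal/mol lower.

Run the formyl member's reaction forwards and the 3-furyl member's backwards, on paper: the energy of that exchange is the formyl member's reaction energy less the 3-furyl member's.

The 3-furyl member's reaction energy shifts by -15.2 kcal/mol between electronic energy and free energy; the formyl member's shifts by -14.5 kcal/mol; with its sign, the difference is +1.5 kcal/mol before and +2.2 kcal/mol after the change, 0.7 kcal/mol apart.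

The count for this class covers 80 pairs built from 76 reactions: this change of the kind of energy shifts a reaction energy by 15.6 kcal/mol and the difference within a pair by 0.8 kcal/mol, median sizes; in eight pairs out of ten the difference changes by at most 1.4 kcal/mol; ranking is possible in electronic energy for 46 pairs: in free energy the ranking comes out the same in 36, opposite in none, too close to call in 10; the pairs counted for the class include this pair.

Given a further pair from this class, take the difference as it stands in electronic energy and use that value in free energy: eight pairs out of ten stay within 1.4 kcal/mol; the ranking is kept in 36 of 46 ranked pairs; one reaction energy alone shifts by 15.6 kcal/mol in the median, at least double the 0.8 kcal/mol of a difference; agreement between the two settings is counted; the accuracy of the harmonic treatment is a separate matter.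

Carried over unchanged, this pair's difference would be off by 0.7 kcal/mol, within the 1.4 kcal/mol allowed; in electronic energy as in free energy, the lower reaction energy belongs to the 3-furyl member.

How often such an estimate holds was counted on some computed cases of the class; for further cases it may hold less often.

The electronic reaction energies are better taken from ωB97M-V/def2-TZVP, which on the same geometries gives +17.1 kcal/mol for the 3-furyl member and +17.4 kcal/mol for the formyl member. By those values the two reaction energies are too close to rank. In free energy, by the same corrections as above, they become +1.9 kcal/mol for the 3-furyl member and +2.9 kcal/mol for the formyl member, so there the two reaction energies are too close to rank. In free energy the step for the formyl member is therefore uphill, not downhill.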